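How high is the barrier of this step, and what does its transition state look like?

Let us begin with what the forecaster could see and what it could not. It had the drawn structures and the list of bonds that change, and it had no number from the calculation. You can stand in the same place, with only the drawing to work from. Look at the step as drawn: `C[C@H:6]([CH:9]=[CH2:4])[O:3][C:8](C)=[NH:7]>>C/[CH:6]=[CH:9]\[CH2:4][NH:7][C:8](C)=[O:3]`. As drawn, from left to right, this step is a [3,3]-sigmatropic rearrangement of an allylic imidate to an amide (the Overman type).

Read the left side atom by atom. O3 is bonded to C6 and to C8. C8 carries a methyl group and a double bond to N7. C6 carries a methyl group and the alkene carbon C9, which is double-bonded to the terminal carbon C4. On the right side, N7 is bonded to C4 and O3 is bonded only to C8. N7-C4 forms and O3-C6 breaks. C8-O3 rises to a double bond and N7-C8 drops to a single bond. C6-C9 rises to a double bond and C9-C4 drops to a single bond. The six atoms O3, C8, N7, C4, C9 and C6 make up the ring in which all of this happens.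

Now follow the forecaster's reasoning, starting with the barrier. The forecaster reasoned that the cis alkene of the product would force the methyl group on C6 into a pseudoaxial position. It expected this penalty to come on top of the barrier of the uncatalysed step. For the lengths, the forecaster thought that the methyl group on C6 would make O3-C6 more willing to stretch. It expected N7-C4 to be somewhat longer than O3-C6 at the transition state. For the position, the forecaster reasoned that the change from imidate to amide would be strongly downhill. It expected this and the stretching O3-C6 bond to keep the transition state from being late. The forecaster concluded that the transition state would be central.

Now turn to the calculation, and begin with the geometry. The saddle point has a single imaginary frequency of 475i cm-1. At this saddle point the six atoms of the reacting ring lie roughly as in the chair form of cyclohexane.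

Take the breaking bond next. The calculation has an O3-C6 distance of 1.45 Å at the reactant end of the path and then an O3-C6 distance of 1.93 Å at the transition state. The forecast of 2.02 Å for O3-C6 was 0.09 Å too long, which counts as a hit.

The forming bond comes next. At the far end of the path stands an N7-C4 distance of 1.46 Å at the product end of the path, and the saddle point has an N7-C4 distance of 2.14 Å at the transition state. The forecast of 2.10 Å for N7-C4 was 0.04 Å too short, which counts as a hit.

How far have the bonds come at that point? By bond order is meant the Wiberg bond order in the IAO basis, by charge the IAO charge, at B3LYP-D3(BJ)/def2-SVP. The two bonds in question stand at a bond order of 0.33 for N7-C4 at the transition state and a bond order of 0.41 for O3-C6. On the side of C8 the optimised structure has a bond order of 1.34 for C8-O3 and a bond order of 1.55 for N7-C8. On the side of C9 it has a bond order of 1.34 for C6-C9 and a bond order of 1.52 for C9-C4. N7-C4 has made 34% of its change in bond order, and O3-C6 has made 55% of its change in bond order. The two forming and breaking bonds have made 44% of their change in bond order on average. The blind forecast that the transition state would be central holds: the transition state is central.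

A few details fill in that saddle point. O3-C6 is further along than N7-C4 at the transition state, and the structure has a synchronicity of 0.77 at the transition state. Along the path the bonds change in one stage. Of the stretching of the two forming and breaking bonds in the imaginary mode, N7-C4 makes up 49%. Of the stretching of the two forming and breaking bonds in the imaginary mode, O3-C6 makes up 51%.

Turn now to the charges, each atom at both places on the path. For the oxygen the calculation places O3 with a charge of -0.35 e at the reactant end of the path and O3 with a charge of -0.46 e at the transition state. For the nitrogen the pair is N7 with a charge of -0.51 e at the reactant end of the path and N7 with a charge of -0.46 e at the transition state. The carbon bonded to oxygen on the left has C6 with a charge of 0.10 e at the reactant end of the path and C6 with a charge of 0.07 e at the transition state. The terminal carbon has C4 with a charge of -0.29 e at the reactant end of the path and C4 with a charge of -0.15 e at the transition state.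

That leaves the energies. The level is ωB97M-V/def2-TZVP//B3LYP-D3(BJ)/def2-SVP in the gas phase, the energies are given in enthalpy and a barrier is counted from the reactant at its lowest located minimum, unless something else is named. Start with the two ends of the path, where the calculation sets a reaction energy of -13.7 kcal/mol between the reactant and the product, each at its lowest located minimum, in enthalpy at ωB97M-V/def2-TZVP//B3LYP-D3(BJ)/def2-SVP in the gas phase. Two media offer a side view of the barrier. Going from the gas phase to the SMD (solvation model based on density) continuum model of toluene at B3LYP-D3(BJ)/def2-SVP, in electronic energy, lowers the barrier, counted from the reactant at its lowest located minimum, by 1.4 kcal/mol. Going from the gas phase to the SMD (solvation model based on density) continuum model of acetonitrile at B3LYP-D3(BJ)/def2-SVP, in electronic energy, lowers the barrier, counted from the reactant at its lowest located minimum, by 2.5 kcal/mol. Now comes the climb itself, back in the gas phase. Keeping the structures of the saddle point and of the minima on both sides as B3LYP-D3(BJ)/def2-SVP gave them, the barrier in enthalpy above the reactant at its lowest located minimum in the gas phase is 36.2 kcal/mol at B3LYP-D3(BJ)/def2-SVP, 43.0 kcal/mol at M06-2X/def2-TZVP, 38.1 kcal/mol at PBE0-D3(BJ)/def2-TZVP, 41.2 kcal/mol at ωB97X-D/def2-TZVP and 41.4 kcal/mol at ωB97M-V/def2-TZVP. The blind forecast of 33.0 kcal/mol for the barrier in enthalpy above the reactant at its lowest located minimum at ωB97M-V/def2-TZVP//B3LYP-D3(BJ)/def2-SVP in the gas phase was 8.4 kcal/mol too low.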